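Look at the drawn chain with me: `C[C:9](C)=[C:3](O)/[C:8](N)=[CH:1]\N`. At one end sits C9, which carries two methyl groups. At the other end sits C1, which carries an amino group and a hydrogen. Between them stand C3, with a hydroxyl group, and C8, with an amino group. The double bonds are C3-C9 and C8-C1, and the single bond C3-C8 joins them. Now you can see the whole step: `C[C:9](C)=[C:3](O)/[C:8](N)=[CH:1]\N>>C[C:9]1(C)[C:3](O)=[C:8](N)[C@H:1]1N`.

What has to happen? C9-C1 forms. C3-C9 drops to a single bond, C8-C1 drops to a single bond, and C3-C8 rises to a double bond. The product therefore holds a four-membered ring, with the hydroxyl group and both amino groups still on their carbons.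

At the saddle point, the reacting atoms form a ring of four atoms. That saddle point and the minima on both sides were optimised at B3LYP-D3(BJ)/def2-SVP in the gas phase. Every other level you meet today is a single point on those geometries. How high is the barrier, and how far does its number differ from level to level?

Energies are given in electronic energy at B3LYP-D3(BJ)/def2-SVP in the gas phase, unless something else is named, and a barrier is counted from the minimum at the reactant end of the path. Where do we start? The calculation finds a barrier in electronic energy above the minimum at the reactant end of the path at B3LYP-D3(BJ)/def2-SVP in the gas phase that comes to 50.1 kcal/mol. What does B3LYP/def2-SVP give? You get a barrier in electronic energy above the minimum at the reactant end of the path at B3LYP/def2-SVP//B3LYP-D3(BJ)/def2-SVP in the gas phase that comes to 50.7 kcal/mol. And M06-2X/def2-TZVP? There you have a barrier in electronic energy above the minimum at the reactant end of the path at M06-2X/def2-TZVP//B3LYP-D3(BJ)/def2-SVP in the gas phase that comes to 53.0 kcal/mol. What about ωB97M-V/def2-TZVP? This one brings a barrier in electronic energy above the minimum at the reactant end of the path at ωB97M-V/def2-TZVP//B3LYP-D3(BJ)/def2-SVP in the gas phase that comes to 51.2 kcal/mol.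

Now turn to the two ends of the path, in the same order of levels. We begin with a reaction energy in electronic energy between the minima at the two ends of the path at B3LYP-D3(BJ)/def2-SVP in the gas phase that comes to 15.0 kcal/mol. Then comes a reaction energy in electronic energy between the minima at the two ends of the path at B3LYP/def2-SVP//B3LYP-D3(BJ)/def2-SVP in the gas phase that comes to 14.8 kcal/mol. Next stands a reaction energy in electronic energy between the minima at the two ends of the path at M06-2X/def2-TZVP//B3LYP-D3(BJ)/def2-SVP in the gas phase that comes to 11.9 kcal/mol. The calculation closes the series with a reaction energy in electronic energy between the minima at the two ends of the path at ωB97M-V/def2-TZVP//B3LYP-D3(BJ)/def2-SVP in the gas phase that comes to 9.3 kcal/mol.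

Back to the barrier, and now to the shifts. What does the dispersion term do? At B3LYP-D3(BJ)/def2-SVP, in electronic energy, the D3(BJ) dispersion term moves the barrier, counted from the minimum at the reactant end of the path, by 0.5 kcal/mol, which counts as about the same. And the shift to M06-2X/def2-TZVP? Going from B3LYP-D3(BJ)/def2-SVP to M06-2X/def2-TZVP//B3LYP-D3(BJ)/def2-SVP, in electronic energy in the gas phase, raises the barrier, counted from the minimum at the reactant end of the path, by 2.9 kcal/mol.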